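Read from the drawn structures of `COC(=O)[C@]1(OC(C)=O)C[C@@H:7]2[N:5]=[N:2][C@@:1]1(C)[N:4]=[N:6]2>>COC(=O)[C@]1(OC(C)=O)C[CH:7]=[N:5][N:2]=[C:1]1C.[N:6]#[N:4]`, the bridgehead C1 carries a methyl group and the bridgehead C7 carries a hydrogen. C1 stands next to the quaternary ring carbon that bears the methyl ester and the acetate group, while C7 stands next to a methylene group. Each bridgehead is also joined to two nitrogens: C1 to N2 and N4, C7 to N5 and N6. N2 is double-bonded to N5, and N4 is double-bonded to N6.

The step drawn here, read from left to right, is a retro-Diels-Alder loss of dinitrogen from the bicyclic adduct of an azine and an alkene.

C1-N4 and N6-C7 break, and N4-N6 rises to a triple bond in `N#N`. C1-N2 and C7-N5 rise to double bonds, and N5-N2 drops to a single bond. What remains is `COC(=O)[C@]1(OC(C)=O)CC=NN=C1C`, a six-membered ring.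

The forecaster reasoned that forming a nitrogen triple bond would release a great deal of energy. The conjugated ring left behind should add further stabilisation. The reaction energy should therefore be strongly negative. A concerted, symmetry-allowed fragmentation should pass through an early transition state, so the barrier should be low.

How high, then, is the saddle point? What follows is electronic energy at ωB97M-V/def2-TZVP on geometries from B3LYP-D3(BJ)/def2-SVP in the gas phase wherever nothing else is named, with each barrier counted from the reactant at its lowest located minimum. For this step the calculation arrives at a barrier of 11.1 kcal/mol in electronic energy above the reactant at its lowest located minimum at ωB97M-V/def2-TZVP//B3LYP-D3(BJ)/def2-SVP in the gas phase. The blind forecast of 14.0 kcal/mol for the barrier in electronic energy above the reactant at its lowest located minimum at ωB97M-V/def2-TZVP//B3LYP-D3(BJ)/def2-SVP in the gas phase lies 2.9 kcal/mol over the calculated value.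

The quoted height depends on the kind of energy, and the series begins from this bare electronic value. Zero-point energy is the vibrational energy that a molecule retains even at absolute zero. With this term included, the step has a barrier of 9.3 kcal/mol in electronic energy with zero-point energy above the reactant at its lowest located minimum at ωB97M-V/def2-TZVP//B3LYP-D3(BJ)/def2-SVP in the gas phase. Going from electronic energy to electronic energy with zero-point energy at B3LYP-D3(BJ)/def2-SVP in the gas phase lowers the barrier, counted from the reactant at its lowest located minimum, by 1.8 kcal/mol. Enthalpy comes next, as a barrier of 9.6 kcal/mol in enthalpy above the reactant at its lowest located minimum at ωB97M-V/def2-TZVP//B3LYP-D3(BJ)/def2-SVP in the gas phase. The free energy appears as a barrier of 8.9 kcal/mol in free energy (harmonic, 1 atm) above the reactant at its lowest located minimum at ωB97M-V/def2-TZVP//B3LYP-D3(BJ)/def2-SVP in the gas phase. Going from electronic energy to free energy (harmonic, 1 atm) at B3LYP-D3(BJ)/def2-SVP in the gas phase lowers the barrier, counted from the reactant at its lowest located minimum, by 2.2 kcal/mol. The treatment of low modes gives a barrier of 9.0 kcal/mol in free energy (low modes after Grimme, 1 atm) above the reactant at its lowest located minimum at ωB97M-V/def2-TZVP//B3LYP-D3(BJ)/def2-SVP in the gas phase. The other standard state gives a barrier of 8.9 kcal/mol in free energy (harmonic, 1 M) above the reactant at its lowest located minimum at ωB97M-V/def2-TZVP//B3LYP-D3(BJ)/def2-SVP in the gas phase. Combining that standard state with the low-mode treatment gives a barrier of 9.0 kcal/mol in free energy (low modes after Grimme, 1 M) above the reactant at its lowest located minimum at ωB97M-V/def2-TZVP//B3LYP-D3(BJ)/def2-SVP in the gas phase.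

The count can also begin elsewhere. The minimum at the reactant end of the path is a starting point of its own, and from there the step shows a barrier of 11.3 kcal/mol in electronic energy above the minimum at the reactant end of the path at ωB97M-V/def2-TZVP//B3LYP-D3(BJ)/def2-SVP in the gas phase.

Now to where the step leads. The path ends with a -37.6 kcal/mol reaction energy in electronic energy between the minima at the two ends of the path at ωB97M-V/def2-TZVP//B3LYP-D3(BJ)/def2-SVP in the gas phase. The same two minima have a -36.6 kcal/mol reaction energy in electronic energy between the minima at the two ends of the path at B3LYP-D3(BJ)/def2-SVP in the gas phase. The separated products have a -36.1 kcal/mol reaction energy in electronic energy between the separate, relaxed molecules of the two sides at ωB97M-V/def2-TZVP//B3LYP-D3(BJ)/def2-SVP in the gas phase. The blind forecast of -55.0 kcal/mol for the reaction energy in electronic energy between the separate, relaxed molecules of the two sides at ωB97M-V/def2-TZVP//B3LYP-D3(BJ)/def2-SVP in the gas phase lies 18.9 kcal/mol under the calculated value.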